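Student: How do I find the barrier and the saddle-point bond lengths for this four-membered transfer between an imine and an isocyanate?

Let us begin with the problem as it is set. The reaction is `N=[CH2:5].N=[C:3]=[O:2]>>[H]/N=[CH:3]\[O:2]/[CH:5]=N\[H]`. What is the barrier, and what are the lengths of C3-H5, C5-O2 and C5-H5 at the transition state? On the convention for the answer: unless something else is named, an energy here is an electronic energy at B3LYP-D3/TZVP in the gas phase, and a barrier is counted from the separate reactants, each as the data set optimised it on its own. Bond orders and charges are ours, at B3LYP-D3(BJ)/def2-SVP on the geometries of the RGD1 data set; the energies are that set's own, at B3LYP-D3/TZVP; the set assigned the saddle point to this reaction with a trained classifier, and it reports no path followed from it at a DFT level.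

Now the solution, from the structures. The one reactant, `[CH2:5]=N`, has a carbon C5 that is double-bonded to nitrogen and carries two hydrogens, one of them H5. The other, `N=[C:3]=[O:2]`, has a carbon C3 between a nitrogen and the oxygen O2, with a double bond drawn to each. The product `[H]/N=[CH:3]\[O:2]/[CH:5]=N\[H]` is one molecule. In it O2 sits between C3 and C5, and the former H5 stands on C3. So C3-H5 forms, C5-O2 forms, and C5-H5 breaks. The bond C3-O2, drawn double in the reactant, drops to a single bond in the product. The four atoms C3, H5, C5 and O2 make up a ring of four at the saddle point.

What would one make of this from the structures alone? The forecaster pictured H5 as a hydride-like atom given to C3, and it thought that O2 would add to C5 as a nucleophile. It reasoned that these two events should help each other. The forecaster judged the small ring to have poor angles around the hydrogen and around the new carbon-oxygen bond, so it expected a barrier above that of a plain addition to the isocyanate. For the geometry, the forecaster expected the hydrogen to sit roughly between the two carbons, with a stretched C3-H5. It thought that the oxygen attack would come slightly behind the motion of the hydrogen, so C5-O2 should be somewhat stretched as well.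

How high is the barrier? The calculation gives a barrier of 70.4 kcal/mol in electronic energy at B3LYP-D3/TZVP in the gas phase (above the separate reactants, each as the data set optimised it on its own). On the barrier: the blind forecast of 35.0 kcal/mol for the barrier in electronic energy at B3LYP-D3/TZVP in the gas phase (above the separate reactants, each as the data set optimised it on its own) lies 35.4 kcal/mol under the calculated value. For the balance between the two sides the calculation gives a reaction energy in electronic energy at B3LYP-D3/TZVP in the gas phase (between the molecules of the two sides, each as the data set optimised it on its own) that comes to 3.2 kcal/mol. For the back reaction it gives a reverse barrier of 67.2 kcal/mol in electronic energy at B3LYP-D3/TZVP in the gas phase (above the product as the data set optimised it on its own).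

Where do the atoms of the ring stand? The calculated geometry has C3-H5 at 1.25 Å and C5-O2 at 2.06 Å and C5-H5 at 1.54 Å at the transition state. On the new bond to hydrogen: the forecast of 1.40 Å for C3-H5 is 0.15 Å longer than the calculated value and counts as a hit. On the new bond to oxygen: the forecast of 1.85 Å for C5-O2 is 0.21 Å shorter than the calculated value.

How far has each bond changed? A word on the terms: by bond order is meant the Wiberg bond order in the IAO basis, by charge the IAO charge, at B3LYP-D3(BJ)/def2-SVP on the data set's geometries. The calculation finds C3-H5 with a bond order of 0.57 at the transition state, C5-O2 with a bond order of 0.26 and C5-H5 with a bond order of 0.27. As shares of the change between reactant and product: C3-H5 stands at 62% of its change in bond order, C5-O2 stands at 26% of its change in bond order, and C5-H5 stands at 71% of its change in bond order. On the two new bonds: at the transition state, C3-H5 is further along than C5-O2. On the bond that breaks and the carbon-oxygen bond: at the transition state, C5-H5 is further along than C5-O2. The fourth bond of the ring appears as C3-O2 with a bond order of 1.38 at the transition state. On the average over the ring: the three forming and breaking bonds have made 53% of their change in bond order on average, and the saddle point is central.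

What charge does the hydrogen carry in the ring? The calculation puts a charge of 0.06 e on H5 at the transition state, with a charge of 0.18 e on C5. The other partner shows a charge of -0.51 e on O2 and a charge of 0.33 e on C3.

In short: a barrier of 70.4 kcal/mol in electronic energy at B3LYP-D3/TZVP in the gas phase (above the separate reactants, each as the data set optimised it on its own); C3-H5 at 1.25 Å and C5-O2 at 2.06 Å and C5-H5 at 1.54 Å at the transition state.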